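`C[C:4](C)=[C:5](O)[C:2](=[O:8])[NH2:7]`

A: Start with the ring of atoms in which the bonds change: C4, C5, C2 and N7, four atoms at the saddle point. The reactant is `CC(C)=C(O)C(N)=O`, with labels `C[C:4](C)=[C:5](O)[C:2](=[O:8])[NH2:7]`.
B: Which atom travels?
A: The amino nitrogen N7. In the reactant it sits on the carbonyl carbon C2. C2-N7 breaks and C4-N7 forms, and the amino group ends on C4, the carbon that carries the two methyl groups.
B: And the carbons between them?
A: C5, which bears the hydroxyl group, links C4 and C2. C5-C4 drops to a single bond, and C5-C2 rises to a double bond. O8 stays on C2 throughout. The product is `C[C:4](C)([NH2:7])[C:5](O)=[C:2]=[O:8]`.
B: So C2 ends with two double bonds, one to C5 and one to O8. How high is the climb, and how much does the number move when the level changes?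
A: A convention comes in front of any energy: the level is B3LYP-D3(BJ)/def2-SVP in the gas phase and the energies are given in electronic energy, unless something else is named; a barrier is counted from the minimum at the reactant end of the path. The saddle point and the minima on both sides were optimised there, and the other levels are single points on those geometries.
B: Then the geometry's own level opens the round.
A: For the migration of N7 the calculation gives a barrier of 68.1 kcal/mol in electronic energy above the minimum at the reactant end of the path at B3LYP-D3(BJ)/def2-SVP in the gas phase.
B: What does the product end cost?
A: The calculation gives a reaction energy of 39.6 kcal/mol in electronic energy between the minima at the two ends of the path at B3LYP-D3(BJ)/def2-SVP in the gas phase.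
B: Now the same functional with its dispersion term left out.
A: There the calculation gives a barrier of 68.4 kcal/mol in electronic energy above the minimum at the reactant end of the path at B3LYP/def2-SVP//B3LYP-D3(BJ)/def2-SVP in the gas phase. As for that term, at B3LYP-D3(BJ)/def2-SVP, in electronic energy, the D3(BJ) dispersion term moves the barrier, counted from the minimum at the reactant end of the path, by 0.4 kcal/mol, which counts as about the same.
B: And the reaction energy there?
A: The calculation gives a reaction energy of 40.3 kcal/mol in electronic energy between the minima at the two ends of the path at B3LYP/def2-SVP//B3LYP-D3(BJ)/def2-SVP in the gas phase.
B: Next the other functional, with its own basis set.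
A: For the barrier the calculation gives a barrier of 67.7 kcal/mol in electronic energy above the minimum at the reactant end of the path at ωB97M-V/def2-TZVP//B3LYP-D3(BJ)/def2-SVP in the gas phase, and for the two ends a reaction energy of 35.5 kcal/mol in electronic energy between the minima at the two ends of the path at ωB97M-V/def2-TZVP//B3LYP-D3(BJ)/def2-SVP in the gas phase.
B: What is the shift of the barrier against the geometry's own level?
A: By the calculation, going from B3LYP-D3(BJ)/def2-SVP to ωB97M-V/def2-TZVP//B3LYP-D3(BJ)/def2-SVP, in electronic energy in the gas phase, moves the barrier, counted from the minimum at the reactant end of the path, by 0.3 kcal/mol, which counts as about the same.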